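Start with what holds still: the connections and the stereocentre in the saturated ring stay the same on both sides of the step, no bond forms or breaks, and start and end are drawn alike.

`N1C(C)(C)C[C@@H](c2c1c(C)[cH:4][c:6]([c:3]2[Cl:1])-[c:5]1[c:7]2[cH:10]cccc2[nH][cH:9]1)C`

Reading the drawing: an indole joins through C5 of its five-membered ring to C6 of a benzene ring. That benzene ring is fused to a saturated six-membered ring holding a nitrogen and methyl groups, and another methyl group sits on the benzene ring next to C4. The moving part is the single bond C5-C6. The motion is a biaryl-type turn through the plane. Around C5-C6, C3 bears a chlorine, C4 bears a hydrogen, C7 belongs to a fused ring and C9 bears a hydrogen. The source of structures and energies is OrbMol v2 (a neural network potential). Going through the plane brings C7 past C4 and C9 past C3.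

The forecaster, working from the drawing alone, judged this flat form the gentler of the pair, as the alternative pressed chlorine against the peri hydrogen H10. The five-membered ring splayed its outer bonds and held H9 away from chlorine, yet that relief looked only partial. The alkyl-bearing ring carbon beside C3 seemed to buttress the chlorine toward the moving bond, and the contact between H4 and H10 stayed tight, leaving strain on both edges. Conjugation between the electron-rich indole and the benzene ring looked able to return a little energy, though not enough to pay for that strain. The forecaster pictured bonds opening in-plane and rings buckling a little at the top of the barrier. For the start, the forecaster chose a clearly twisted minimum, beyond an unhindered biaryl on account of the chlorine but short of perpendicular, with some conjugation surviving.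

Now the calculation, geometry first. The twist of one ring against the other is about 50° in the first minimum, 0° in the transition structure and about 50° in the second minimum. On the twist at the start the forecaster named 56°, which is about 6° too wide. The dihedral angle C7-C5-C6-C3 is 180° in the transition state. C5-C6 is 1.47 Å in the first minimum, 1.48 Å in the transition state and 1.47 Å in the second minimum. The angle C5-C6-C4 is 119° at all three points.

Then the contacts, one edge at a time. Where C7 passes C4, H10···H4 closes to 1.72 Å at the saddle point. On the edge where C9 faces C3, the closest contact at the saddle point is H9···Cl1 at 2.37 Å. The potential was built to copy ωB97M-V/def2-TZVPD.

Energies next, from that same calculation. Gas-phase electronic energy is meant, measured from the first minimum. The path out of the start needs a climb of 6.5 kcal/mol to the saddle point. The barrier comes from one initial conformer. The guess of 6.0 kcal/mol for the barrier was 0.5 kcal/mol too low. The end lies at 0.0 kcal/mol against the start, which counts as level. A second flat form, C7 beside C3, was left out.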